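A: Start with the bonds. In `C[C:3](O)([OH:9])[O:2][C:7](C)(O)[CH3:5]` C5-H9 forms. O9-H9 breaks, C3-O2 breaks, and C7-C5 breaks. C3-O9 rises to a double bond, and C7-O2 rises to a double bond.

B: What comes out of that?

A: Three molecules: `C[C:3](O)=[O:9]`, `C[C:7](O)=[O:2]` and `[CH4:5]`. The bridging oxygen O2 stays with C7, the hydroxyl oxygen O9 stays with C3, and the methyl carbon C5 takes H9 along.

B: How do the reacting atoms sit at the saddle point?

A: They form a ring of six atoms: C3, O9, H9, C5, C7 and O2.

B: Where were the saddle point and the minima on both sides optimised?

A: At B3LYP-D3(BJ)/def2-SVP, in the gas phase. The other two levels are single points on those structures.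

B: Then two questions are open. How high is the barrier at the level of the optimisation? And what do the other two levels give for the same saddle point?

A: One convention ahead of the energies: what follows is electronic energy at B3LYP-D3(BJ)/def2-SVP in the gas phase wherever nothing else is named, with each barrier counted from the minimum at the reactant end of the path.

B: Good. The level of the optimisation, then.

A: For the transfer of H9 to the departing methyl group the calculation finds a 56.3 kcal/mol barrier in electronic energy above the minimum at the reactant end of the path at B3LYP-D3(BJ)/def2-SVP in the gas phase.

B: And the single points, one level after the other?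

A: The next level yields a 63.4 kcal/mol barrier in electronic energy above the minimum at the reactant end of the path at M06-2X/def2-TZVP//B3LYP-D3(BJ)/def2-SVP in the gas phase. The third one yields a 61.9 kcal/mol barrier in electronic energy above the minimum at the reactant end of the path at ωB97M-V/def2-TZVP//B3LYP-D3(BJ)/def2-SVP in the gas phase.

B: Now the energy between the two ends of the path, in the same order.

A: With the geometry's own level comes a -20.7 kcal/mol reaction energy in electronic energy between the minima at the two ends of the path at B3LYP-D3(BJ)/def2-SVP in the gas phase. The two single points return a -11.3 kcal/mol reaction energy in electronic energy between the minima at the two ends of the path at M06-2X/def2-TZVP//B3LYP-D3(BJ)/def2-SVP in the gas phase and a -15.5 kcal/mol reaction energy in electronic energy between the minima at the two ends of the path at ωB97M-V/def2-TZVP//B3LYP-D3(BJ)/def2-SVP in the gas phase.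

B: What are the shifts of the barrier against the geometry's own level?

A: As for the second level, in electronic energy in the gas phase, the change from B3LYP-D3(BJ)/def2-SVP to M06-2X/def2-TZVP//B3LYP-D3(BJ)/def2-SVP raises the barrier, counted from the minimum at the reactant end of the path, by 7.1 kcal/mol. As for the third, in electronic energy in the gas phase, the change from B3LYP-D3(BJ)/def2-SVP to ωB97M-V/def2-TZVP//B3LYP-D3(BJ)/def2-SVP raises the barrier, counted from the minimum at the reactant end of the path, by 5.5 kcal/mol.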